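The dimethylcarbamoyl member is `CN(C)C(=O)[CH:2]=[N+:3]=[N-:8].CS[C:1]#[C:6]C>>CS[C:1]1=[C:6](C)[N:8]=[N:3][C@H:2]1C(=O)N(C)C`, and the phenyl member is `c1ccc([CH:2]=[N+:3]=[N-:8])cc1.CS[C:1]#[C:6]C>>CS[C:1]1=[C:6](C)[N:8]=[N:3][C@@H:2]1c1ccccc1`. The two reactions shown share their class: either one, taken from left to right as drawn, is a 1,3-dipolar cycloaddition of a diazo compound to an alkyne.

Both members start from the same alkyne, in which C1 carries a methylthio group and C6 a methyl group. Its partner on the left-hand side is in each case a diazo compound with the chain C2, N3, N8, where N3 bears a formal positive charge and N8 a formal negative one. On the right-hand side of each reaction stands one molecule with a ring of five atoms: C1, C6, N8, N3 and C2, in that sequence around the ring. Two bonds are new there, C2-C1 and N8-C6. None of the bonds of the left-hand side is gone outright. The triple bond C1-C6 appears as a double bond on the right-hand side, C2-N3 drops to a single bond, and the formal charges on N3 and N8 are gone. The one group that is changed is the substituent on C2: a dimethylcarbamoyl group in the dimethylcarbamoyl member, a phenyl group in the phenyl member. On the left-hand side it stands directly on C2, an atom whose bonds change; on the right-hand side it stands on that same atom, now the ring carbon bonded to C1 and N3.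

The four numbers rest on the structures optimised at B3LYP-D3(BJ)/def2-SVP; lower means more negative or less positive, and a lower member is named only where the two differ by more than 1.0 kcal/mol; neither the kind of energy nor the medium changes: each number is an electronic reaction energy in the gas phase; both reaction energies are defined alike: the difference between the separate, relaxed molecules of the two sides, with the left-hand side subtracted. At B3LYP-D3(BJ)/def2-SVP the dimethylcarbamoyl member shows a reaction energy of -51.8 kcal/mol, the phenyl member one of -51.6 kcal/mol: too close to call, the difference being 0.2 kcal/mol. At B3LYP-D3(BJ)/def2-TZVP, -44.8 kcal/mol is computed as the reaction energy of the dimethylcarbamoyl member, -46.5 kcal/mol as that of the phenyl member; the phenyl member's reaction energy is the lower of the two, by 1.7 kcal/mol. On paper, the phenyl member's reaction forwards and the dimethylcarbamoyl member's backwards add up to an exchange, whose energy is the phenyl member's reaction energy less the dimethylcarbamoyl member's. Putting B3LYP-D3(BJ)/def2-TZVP in place of B3LYP-D3(BJ)/def2-SVP shifts the dimethylcarbamoyl member's reaction energy by +7.0 kcal/mol and the phenyl member's by +5.1 kcal/mol: the difference goes from +0.2 kcal/mol to -1.7 kcal/mol, a change of 1.9 kcal/mol. For 329 counted pairs from 315 reactions of the class, a pair's difference changes by a median of 0.6 kcal/mol, against 5.2 kcal/mol for a reaction energy alone, both as sizes; in eight pairs out of ten the change is 1.2 kcal/mol or less; a lower member can be named at B3LYP-D3(BJ)/def2-SVP in 261 pairs: at B3LYP-D3(BJ)/def2-TZVP the same member is lower in 228, the other in 3, and the call is too close in 30; the pairs counted for the class include this pair. Given a further pair from this class, take the difference at B3LYP-D3(BJ)/def2-TZVP to be its value at B3LYP-D3(BJ)/def2-SVP: within 1.2 kcal/mol of that value eight times out of ten; the ranking is kept in 228 of 261 ranked pairs; for a single reaction energy the median shift is 5.2 kcal/mol: at least twice a difference's 0.6 kcal/mol; the counts compare one setting with the other and give no verdict on either level. Held against that rule, this pair's difference changes by 1.9 kcal/mol, outside the rule's 1.2 kcal/mol; and a ranking is possible at B3LYP-D3(BJ)/def2-TZVP (the phenyl member lower) but not at B3LYP-D3(BJ)/def2-SVP.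

How often such an estimate holds was counted on some computed cases of the class; for further cases it may hold less often.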